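I look first at what sits on the reacting atoms in `Br[C:4]#[N+:5][O-:8].CCO[C:6]1=[CH:1]C(=O)CCC1>>CCO[C@@:6]12CCCC(=O)[C@@H:1]1[C:4](Br)=[N:5][O:8]2`. Bromine sits on C4. C4 is bonded to N5, which carries a positive charge, and N5 to O8, which carries a negative one. On the other partner, C6 holds the ethoxy group and C1 holds one hydrogen. C1 is bonded to the ketone carbon. Both C1 and C6 belong to a six-membered ring.

The step drawn here, read from left to right, is a 1,3-dipolar cycloaddition of a nitrile oxide to an alkene.

So C4-C1 forms and O8-C6 forms. Those are two new bonds. A five-membered ring closes through C1, C4, N5, O8 and C6, fused to the six-membered ring at C1-C6. C1-C6 drops to a single bond. C4-N5 drops to a double bond. C6 ends up with two oxygens on it.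

Now the expectations from the structures. The forecaster reasoned that the barrier would be pushed up by C6 turning into a quaternary centre with two oxygens. It reasoned that the conjugation between the ethoxy-bearing double bond and the ketone would have to be broken too. The forecaster expected a downhill step, with two new sigma bonds replacing two pi bonds. It thought that the lost conjugation and the fused bicycle would pay back part of that gain.

Now I want numbers. The setting, unless another is named: electronic energy, ωB97M-V/def2-TZVP//B3LYP-D3(BJ)/def2-SVP, the gas phase, with a barrier measured from the separated molecules. The climb to the saddle point comes out as a 10.2 kcal/mol barrier in electronic energy above the separated molecules at ωB97M-V/def2-TZVP//B3LYP-D3(BJ)/def2-SVP in the gas phase. The blind forecast of 14.0 kcal/mol for the barrier in electronic energy above the separated molecules at ωB97M-V/def2-TZVP//B3LYP-D3(BJ)/def2-SVP in the gas phase proved 3.8 kcal/mol too high.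

I move one kind of energy at a time. I take a 10.3 kcal/mol barrier in electronic energy with zero-point energy above the separated molecules at ωB97M-V/def2-TZVP//B3LYP-D3(BJ)/def2-SVP in the gas phase. Then I take a 9.8 kcal/mol barrier in enthalpy above the separated molecules at ωB97M-V/def2-TZVP//B3LYP-D3(BJ)/def2-SVP in the gas phase.

The free energy of activation is the enthalpy of activation minus the temperature times the entropy of activation. Here I get a 22.8 kcal/mol barrier in free energy (harmonic, 1 atm) above the separated molecules at ωB97M-V/def2-TZVP//B3LYP-D3(BJ)/def2-SVP in the gas phase. The low modes come next, and I note a 22.9 kcal/mol barrier in free energy (low modes after Grimme, 1 atm) above the separated molecules at ωB97M-V/def2-TZVP//B3LYP-D3(BJ)/def2-SVP in the gas phase.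

The standard state comes last. For the harmonic treatment I write down a 20.9 kcal/mol barrier in free energy (harmonic, 1 M) above the separated molecules at ωB97M-V/def2-TZVP//B3LYP-D3(BJ)/def2-SVP in the gas phase. For the treatment after Grimme I write down a 21.0 kcal/mol barrier in free energy (low modes after Grimme, 1 M) above the separated molecules at ωB97M-V/def2-TZVP//B3LYP-D3(BJ)/def2-SVP in the gas phase.

Now I move the zero to the complex that the two partners form. There I find a 13.3 kcal/mol barrier in electronic energy above the complex of the two partners at ωB97M-V/def2-TZVP//B3LYP-D3(BJ)/def2-SVP in the gas phase. The same start gives a 16.5 kcal/mol barrier in free energy (harmonic, 1 atm) above the complex of the two partners at ωB97M-V/def2-TZVP//B3LYP-D3(BJ)/def2-SVP in the gas phase.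

The geometry level carries its own gap between the two zeros. Counted from the complex of the two partners the barrier in electronic energy at B3LYP-D3(BJ)/def2-SVP in the gas phase is 5.2 kcal/mol higher than counted from the separated molecules. Keep basis-set superposition in mind: with a double-zeta basis, partners that sit close use each other's basis functions, so the complex and the saddle point both come out a few kcal/mol too low relative to the separated molecules.

Where does the step lead? I start with a reaction energy that comes to -37.6 kcal/mol in electronic energy between the minima at the two ends of the path at B3LYP-D3(BJ)/def2-SVP in the gas phase. The step then has a reaction energy that comes to -48.5 kcal/mol in electronic energy between the minima at the two ends of the path at ωB97M-V/def2-TZVP//B3LYP-D3(BJ)/def2-SVP in the gas phase. I also note a reaction energy that comes to -51.6 kcal/mol in electronic energy between the separate, relaxed molecules of the two sides at ωB97M-V/def2-TZVP//B3LYP-D3(BJ)/def2-SVP in the gas phase. The blind forecast of -36.0 kcal/mol for the reaction energy in electronic energy between the separate, relaxed molecules of the two sides at ωB97M-V/def2-TZVP//B3LYP-D3(BJ)/def2-SVP in the gas phase proved 15.6 kcal/mol too high.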